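For the step `[Br:1][CH2:5]CCC[N:3]([C@H]1CCN(C1)c1c(c2n(cc1F)c(c(C(O)=O)cc2C1CC1)=O)C)CCC>>C1C(C1)c1cc(c(=O)n2cc(F)c(N3CC[C@@H](C3)[N+:3]3(CCC)CCC[CH2:5]3)c(c21)C)C(O)=O.[Br-:1]`, how high is the barrier and how long are the two changing bonds at the transition state?

On seeing the structures the forecaster thought that N3 should attack the primary carbon C5 and expel bromide. What happens here is a displacement of bromide by an amine of the same chain, which closes a ring. In the reactant, N3 carries a propyl group, a four-carbon chain ending in C5 and Br1, and a carbon of a pyrrolidine ring. The nitrogen of that pyrrolidine bears a fused bicyclic system with a fluorine, a methyl group, a cyclopropyl group and a carboxylic acid group. The product holds a new five-membered ring. It is a cation, and bromide leaves as the anion. N3-C5 forms and C5-Br1 breaks.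

The forecaster reasoned that a neutral molecule parting into a cation and an anion should pay for that charge separation in the gas phase. It expected only the attraction within the developing ion pair to offset this cost. It reasoned that the good leaving group, an unhindered C5 and an electron-rich nitrogen should lower the barrier. The forecaster judged the fused ring system too remote to take part directly. The tether was thought to prevent a collinear approach, and the forecaster expected this to raise the energy slightly. It judged the entropy cost small, and it concluded that the free energy barrier should stay close to the electronic one. For the geometry, the forecaster expected C5-Br1 to stretch far so that bromide could acquire its charge. It expected N3-C5 to be fairly short, since the tether should hold the nitrogen close and the ion pair would need bonding to compensate for the charge separation.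

OrbMol v2 (a neural network potential) provided both energies and geometries. For the energies, barriers start from the minimum on the reactant side, as gas-phase free energy (low modes treated after Grimme, 1 atm and 298 K). Over the whole step the calculation shows a reaction energy of -3.2 kcal/mol, between the minima at either end, the products staying together as an ion pair. The saddle point lies behind a 21.3 kcal/mol barrier. The blind guess of 24.0 kcal/mol for the barrier proved 2.7 kcal/mol too high. The path started from one initial conformer.

Now the geometry. Bond orders are Wiberg values, by GFN2-xTB. The two changing bonds show an N3-C5 bond order of 0.35 at the saddle and a C5-Br1 bond order of 0.52. For the new ring, the calculation sets an N3-C5 distance of 1.51 Å in the path's last minimum beside N3-C5 of length 2.02 Å at the transition state. The forecast of 2.05 Å for N3-C5 lay 0.03 Å too long. On the bromide side, the optimised structures have a C5-Br1 separation of 1.96 Å at the reactant end and a C5-Br1 distance of 2.53 Å in the transition structure. The guess of 2.55 Å for C5-Br1 proved 0.02 Å too long. The potential stands in for ωB97M-V with def2-TZVPD.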